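In `C/[CH:7]=[CH:3]/[CH-:4][N+:6]#[C:9]c1ccco1>>C[C@@H:7]1[CH:3]=[CH:4][N:6]=[C:9]1c1ccco1`, a methyl group sits on C7 and a furan ring on C9, and these two carbons are the atoms that become joined. C7 also carries one hydrogen and is doubly bonded to C3. C9 is attached by a triple bond to the nitrogen N6. The formal charges stand on N6, positive, and on C4, negative, and the product carries none. The step drawn here, read from left to right, is a 1,5-electrocyclisation of a C-vinyl nitrile ylide.

As drawn, C9-C7 forms and closes a ring of five atoms: C7, C3, C4, N6 and C9. In the same step C3-C7 drops to a single bond, N6-C9 drops from a triple to a double bond and C4-C3 rises to a double bond. C4-N6 is drawn single on both sides. The furan ring stays intact on C9 and the methyl group stays on C7, which becomes a stereocentre in the product.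

This leaves several questions open. How long is the new bond at the transition state, and how far has it come there? What has happened meanwhile along the chain from C7 to N6? Does charge shift at the two carbons being joined? How high is the barrier, and where does the step end?

By bond order is meant the Wiberg bond order in the IAO basis, by charge the IAO charge, at B3LYP-D3(BJ)/def2-SVP. The optimised structure has C9-C7 at 2.42 Å at the transition state, beside C9-C7 at 1.52 Å at the product end of the path. The new bond carries a C9-C7 bond order of 0.31 at the transition state. C9-C7 stands at 25% of its change in bond order. The transition state is early. Along the chain, the calculation finds a C3-C7 bond order of 1.54 at the transition state, a C4-C3 bond order of 1.34 and a C4-N6 bond order of 1.42.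

Which of the two carbons changes its charge on the way there? The charges run from C9 with a charge of -0.07 e at the reactant end of the path to C9 with a charge of -0.01 e at the transition state. The second carbon shows C7 with a charge of -0.13 e at the reactant end of the path and C7 with a charge of -0.13 e at the transition state.

Does the path pass through any intermediate on its way to the product? The path runs in one stage, and the saddle point has a single imaginary frequency of 272i cm-1.

What follows is free energy (harmonic, 1 M) at ωB97M-V/def2-TZVP on geometries from B3LYP-D3(BJ)/def2-SVP in the gas phase, with each barrier counted from the minimum at the reactant end of the path, wherever nothing else is named. Over this path the calculation gives a barrier that comes to 9.6 kcal/mol above the minimum at the reactant end of the path, in free energy (harmonic, 1 M) at ωB97M-V/def2-TZVP//B3LYP-D3(BJ)/def2-SVP in the gas phase. The profile closes with a reaction energy of -43.8 kcal/mol between the minima at the two ends of the path, in free energy (harmonic, 1 M) at ωB97M-V/def2-TZVP//B3LYP-D3(BJ)/def2-SVP in the gas phase.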